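Read from the drawn structures, the reactant `[CH2:5]=[C:4](C)[N+:3](=[CH2:7])[O-:1]` carries a formally positive nitrogen N3 bonded to three partners: the negatively charged oxygen O1, the methylene carbon C7 through a double bond, and the vinylic carbon C4. C4 bears a methyl group and is doubly bonded to the terminal carbon C5, which holds the hydrogen H5. With labels the reactant reads `C[C:4](=[CH2:5])[N+:3]([O-:1])=[CH2:7]`. The products are `C#CC` and `C=NO`, two separate molecules where there was one.

Setting the two sides against each other gives the bookkeeping of the step. O1-H5 forms, and in the same step C5-H5 breaks, so the hydrogen passes from carbon to oxygen. C4-N3 breaks, which separates the two fragments. The pair C4-C5, drawn double in the reactant, is drawn triple in the product. The formal charges on N3 and O1 are gone in `C=NO`, where the oxygen now carries H5.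

The saddle point of this step and the minima on both sides of it were optimised at B3LYP-D3(BJ)/def2-SVP in the gas phase; each of the other levels enters as a single point on those structures. A convention is needed at this stage: unless something else is named, an energy here is an electronic energy at B3LYP-D3(BJ)/def2-SVP in the gas phase, and a barrier is counted from the minimum at the reactant end of the path.

Three questions are open for this one saddle point. What does the dispersion term contribute to the barrier? What does each change of level do to the barrier? And how high does the barrier stand at each level?

On the dispersion term, at B3LYP-D3(BJ)/def2-SVP, in electronic energy, the D3(BJ) dispersion term moves the barrier, counted from the minimum at the reactant end of the path, by 0.4 kcal/mol, which counts as about the same. For the next level in the series, going from B3LYP-D3(BJ)/def2-SVP to M06-2X/def2-TZVP//B3LYP-D3(BJ)/def2-SVP, in electronic energy in the gas phase, raises the barrier, counted from the minimum at the reactant end of the path, by 1.5 kcal/mol. For the remaining one, going from B3LYP-D3(BJ)/def2-SVP to ωB97M-V/def2-TZVP//B3LYP-D3(BJ)/def2-SVP, in electronic energy in the gas phase, moves the barrier, counted from the minimum at the reactant end of the path, by 1.0 kcal/mol, which counts as about the same.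

With the shifts stated, the absolute values can be given in the same order of levels: the barrier in electronic energy above the minimum at the reactant end of the path in the gas phase, always with the saddle point and the minima on both sides as optimised at B3LYP-D3(BJ)/def2-SVP, comes to 44.3 kcal/mol at B3LYP-D3(BJ)/def2-SVP, 43.9 kcal/mol at B3LYP/def2-SVP, 45.9 kcal/mol at M06-2X/def2-TZVP and 45.3 kcal/mol at ωB97M-V/def2-TZVP.

The reaction energies are a separate matter, taken between the minima that close the path at its two ends. How does the product side of the elimination stand against the reactant side? The geometry's own level yields a reaction energy in electronic energy between the minima at the two ends of the path at B3LYP-D3(BJ)/def2-SVP in the gas phase that comes to 24.6 kcal/mol. Leaving out the dispersion term, the calculation returns a reaction energy in electronic energy between the minima at the two ends of the path at B3LYP/def2-SVP//B3LYP-D3(BJ)/def2-SVP in the gas phase that comes to 22.3 kcal/mol. The third level in the series has a reaction energy in electronic energy between the minima at the two ends of the path at M06-2X/def2-TZVP//B3LYP-D3(BJ)/def2-SVP in the gas phase that comes to 18.6 kcal/mol. The final entry is a reaction energy in electronic energy between the minima at the two ends of the path at ωB97M-V/def2-TZVP//B3LYP-D3(BJ)/def2-SVP in the gas phase that comes to 18.6 kcal/mol.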